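`[C:4](=[O:2])([NH:7][c:6]1c(c(-c2[nH]ccn2)cc[c:3]1C)C)[c:1]1ccc(c[cH:8]1)OCc1ncccc1`

Start with the rings, and then we can take your question. A central benzene ring carries a methyl group on each side of C6. Further round, next to one of those methyl groups, it holds an imidazole ring by a direct bond to the carbon between that ring's nitrogens. From C6 the chain runs through N7 to the carbonyl carbon C4, and C4 is bonded to C1 of another benzene ring. Opposite C1 on that ring sits an oxygen, which leads through a methylene group to a pyridine ring, attached at the carbon beside its ring nitrogen. Here it is: `[C:4](=[O:2])([NH:7][c:6]1c(c(-c2[nH]ccn2)cc[c:3]1C)C)[c:1]1ccc(c[cH:8]1)OCc1ncccc1`.

You asked what turns in this molecule. The motion is a turn around the carbon-nitrogen bond in an N-aryl amide. Look at what sits on that bond: C4 holds O2 and the ring at C1, while N7 holds H7 and the ring at C6, with its flanking methyl groups. OrbMol v2 (a neural network potential) gave both geometries and energies.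

The drawing leaves several things open. Which group on N7 faces O2 at each end? Where do H7 and C6 go at the top of the barrier? Does C4-N7 stretch on the way? Does N7 stay in the plane of its neighbours? Do the rings at C1 and C6 hold still? And what does the whole turn cost?

Take them in order. In the starting form C6 stands on the side of O2, and in the final form H7 does. At the top of the barrier the dihedral angle O2-C4-N7-H7 comes to 53°; it is about 160° in the starting form and about 5° in the final form. The dihedral angle O2-C4-N7-C6 runs from about 5° through -74° at the top of the barrier to about -165°. At the top of the barrier both groups on N7 lean toward O2, one on each face of the carbonyl plane. Only one of the two paths over the top was followed.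

Now look at the bond itself. C4-N7 moves from 1.37 Å through 1.44 Å at the top of the barrier to 1.37 Å. In the starting form the total of the bond angles around N7 is 356°, at the top of the barrier about 340°, in the final form 359°.

The rings answer the following question. A turn about C6-N7 comes with the motion: the twist about C6-N7 (zero when flat) goes from about 65° in the starting form to about 35° at the top of the barrier and to about 55° in the final form. A turn about C4-C1 comes with the motion: at the top of the barrier the departure from flat about C4-C1 comes to about 0°; it is about 20° in the starting form and about 30° in the final form.

Last, the cost. Barriers count from the starting minimum, as gas-phase electronic energy. The whole turn takes a climb of 14.8 kcal/mol to the saddle point. The path was followed from one initial conformer. The end lies 1.7 kcal/mol above the start, leaving 13.1 kcal/mol for the reverse step. OrbMol v2 imitates ωB97M-V with def2-TZVPD.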